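`c1coc([C@H:9]([F:2])[CH2:8][SiH3:3])n1`

Si3-F2, Si3-C8, C9-F2: what has to happen to these three bonds in `c1coc([C@H:9]([F:2])[CH2:8][SiH3:3])n1>>[F:2][SiH3:3].c1coc([CH:9]=[CH2:8])n1`? The step drawn here, read from left to right, is a four-centre beta-elimination of a 2-substituted ethylsilane. On the left you have one molecule, `[F:2][C@H:9]([CH2:8][SiH3:3])c1ncco1`: a two-carbon chain with a silyl group on C8 and the fluorine F2 on C9. What else sits at the reacting atoms? C9 carries an oxazole ring, attached through the ring carbon between oxygen and nitrogen, and C9 is a stereocentre as drawn. Si3 carries three hydrogens. On the right you have two molecules. The first, `[F:2][SiH3:3]`, is fluorosilane. The second, `[CH2:8]=[CH:9]c1ncco1`, is a vinyl oxazole, with C8 as the methylene end of the alkene and C9 as its ring-bearing carbon. What is new on the product side? Si3-F2 forms. And what is gone? Si3-C8 breaks, and C9-F2 breaks. C8-C9 rises to a double bond, and C9 is a stereocentre no more. Geometries, harmonic frequencies and energies are all computed at B3LYP-D3(BJ)/def2-SVP in the gas phase; throughout this class one molecule becomes two; each reaction energy is the difference between the separate, relaxed molecules of the two sides: what the product side has, less what the reactant side has. This step's reaction energy is -12.7 kcal/mol in electronic energy and -14.9 kcal/mol with zero-point energy: a correction of -2.2 kcal/mol. Zero-point energy is what vibrations hold even at absolute zero; two molecules made from one have fewer vibrations together than the one had. For the 8,144 computed steps of whatever class in which one molecule becomes two, the largest with 24 non-hydrogen atoms, the correction has a median of -3.8 kcal/mol, and four in five lie between -5.0 kcal/mol and -2.4 kcal/mol; where no class is known, take 3.8 kcal/mol off the electronic reaction energy and keep a margin of 1.4 kcal/mol. Within the class, over 158 counted steps, the correction has its median at -2.2 kcal/mol; -3.1 kcal/mol to -1.8 kcal/mol holds four of five; the step told here stands inside that range. The finer rule puts the reaction energy with zero-point energy of a further step of the class at its electronic reaction energy less 2.2 kcal/mol, margin 0.9 kcal/mol, as far as that range reaches from the median; both margins are on the correction between the two kinds of energy, neither on the level's own error. For this step the coarser estimate is -16.5 kcal/mol, the computed value -14.9 kcal/mol: 1.6 kcal/mol away, outside the coarser rule's margin of 1.4 kcal/mol. With the class's median, -12.7 kcal/mol less 2.2 kcal/mol, the estimate for this step, -14.9 kcal/mol, meets the computed value to the tenth; here the class's rule comes nearer.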